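`Cl[C:7]#[N+:1][O-:8].COC(=O)[C:6]1=[CH:5]C(=O)C=CC1=O>>COC(=O)[C@@:6]12C(=O)C=CC(=O)[C@@H:5]1[O:8][N:1]=[C:7]2Cl`

`Cl[C:7]#[N+:1][O-:8].O=C1C=CC(=O)[CH:5]=[C:6]1Cl>>O=C1C=CC(=O)[C@H:5]2[O:8][N:1]=[C:7](Cl)[C@@:6]12Cl`

One class holds both reactions shown: taken from left to right as drawn, either one is a 1,3-dipolar cycloaddition of a nitrile oxide to an alkene.

The methoxycarbonyl member and the chloro member have the same nitrile oxide on the left-hand side: C7 carries a chlorine atom and is triple-bonded to N1, which carries O8, with a formal positive charge on N1 and a formal negative charge on O8. The second molecule on the left-hand side of each reaction is a six-membered ring with two carbonyl groups opposite each other and two carbon-carbon double bonds, one of them between C6 and C5. Each right-hand side is a single molecule, in which a new five-membered ring of C6, C7, N1, O8 and C5 is fused to the six-membered ring at C6-C5. The right-hand side has two bonds that the left-hand side has not: C7-C6 and O8-C5. No connection between atoms is gone. C7-N1 is a triple bond on the left and a double bond on the right; C6-C5 is a double bond on the left and a single bond on the right; the formal charges on N1 and O8 are gone. The one group that is changed sits on C6, an atom whose bonds change: a methoxycarbonyl group in the methoxycarbonyl member, a chlorine atom in the chloro member. On the left-hand side it stands on a doubly bonded ring carbon; on the right-hand side it stands on the same atom, now bonded to C7, at the fusion of the two rings.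

Structures are not part of the comparison: reactants and products are those optimised at B3LYP-D3(BJ)/def2-SVP for both levels; what is compared throughout is the electronic reaction energy in the gas phase; for both members the reaction energy is taken between the separate, relaxed molecules of the two sides, right-hand side less left-hand side; two reaction energies within 1.0 kcal/mol of each other are too close to call; otherwise the more negative one is named as the lower.

The methoxycarbonyl member's reaction energy at M06-2X/def2-TZVP amounts to -45.7 kcal/mol, the chloro member's to -40.8 kcal/mol; the two differ by 4.9 kcal/mol, with the methoxycarbonyl member the lower.

For the reaction energy at ωB97M-V/def2-TZVP the calculation returns -51.1 kcal/mol for the methoxycarbonyl member and -46.3 kcal/mol for the chloro member: the methoxycarbonyl member is lower in reaction energy by 4.8 kcal/mol.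

Run the chloro member's reaction forwards and the methoxycarbonyl member's backwards, on paper: the energy of that exchange is the chloro member's reaction energy less the methoxycarbonyl member's.

The shifts from M06-2X/def2-TZVP to ωB97M-V/def2-TZVP are -5.4 kcal/mol (the methoxycarbonyl member) and -5.5 kcal/mol (the chloro member); that takes the difference from +4.9 kcal/mol to +4.8 kcal/mol: a change of 0.1 kcal/mol.

In this class, where 865 pairs of 961 reactions are counted, a reaction energy shifts by 4.3 kcal/mol in the median, a difference by 0.3 kcal/mol (sizes only); eight in ten differences change by 0.7 kcal/mol at most; 595 pairs can be ranked at M06-2X/def2-TZVP, and at ωB97M-V/def2-TZVP the ranking is unchanged in 561, reversed in none and lost, as too close, in 34; this pair is part of that count.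

If a further pair from the class is to be judged, no correction is applied: the difference at M06-2X/def2-TZVP is taken over at ωB97M-V/def2-TZVP, and eight times out of ten that misses by 0.7 kcal/mol or less; the lower member stays the lower in 561 of 595 pairs that can be ranked; the 0.3 kcal/mol of a difference compares with 4.3 kcal/mol for a reaction energy on its own: at least double; the accuracy of either level is not what these counts test.

Held against that rule, this pair's difference changes by 0.1 kcal/mol, within the rule's 0.7 kcal/mol; and the methoxycarbonyl member keeps the lower reaction energy from M06-2X/def2-TZVP to ωB97M-V/def2-TZVP.

How often such an estimate holds was counted on some computed cases of the class; for further cases it may hold less often.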